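`[CH:5]#[N+:9][CH2-:3].C[C:4]#[C:7]c1ccc(F)cc1>>C[C:4]1=[C:7](c2ccc(F)cc2)[CH2:3][N:9]=[CH:5]1`

`C[C:5]#[N+:9][CH2-:3].C[C:4]#[C:7]c1ccc(F)cc1>>C[C:5]1=[N:9][CH2:3][C:7](c2ccc(F)cc2)=[C:4]1C`

Each of the two reactions drawn here, read from left to right, is a 1,3-dipolar cycloaddition of a nitrile ylide to an alkyne.

The single change between the two structures lies at C5 of the nitrile ylide: in the hydrogen member C5 carries a hydrogen atom, in the methyl member a methyl group. Each ylide is a chain of three atoms, C5, N9 and C3, with C5 triply bonded to N9; N9 bears the positive formal charge, and C3, a methylene end, bears the negative one. The partner in both reactions is one alkyne, with a methyl group on C4 and a para-fluorophenyl group on C7. Two bonds form, C5-C4 and C3-C7, and no bond is drawn as breaking. C4-C7, a triple bond in the alkyne, is drawn as a double bond in the product. The varied group stands directly on a reacting atom: C5 is one end of the new bond C5-C4. Each product is a five-membered ring of C4, C7, C3, N9 and C5, with a methylene group at C3 and with N9 double-bonded to C5, which keeps its hydrogen atom or methyl group.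

The two barriers have the same kind of zero: the separated molecules; one set of geometries, from B3LYP-D3(BJ)/def2-SVP, serves both levels; the numbers compared are electronic energies in the gas phase; two barriers that lie 1.0 kcal/mol or less apart count as too close to call. At B3LYP-D3(BJ)/def2-SVP the calculation gives 8.5 kcal/mol for the hydrogen member and 7.0 kcal/mol for the methyl member: the two lie 1.5 kcal/mol apart, and the methyl member has the lower barrier. At B3LYP-D3(BJ)/def2-TZVP the barrier is 10.0 kcal/mol for the hydrogen member and 8.8 kcal/mol for the methyl member; the methyl member's is the lower by 1.2 kcal/mol. With the change of level the hydrogen member's barrier moves by +1.5 kcal/mol and the methyl member's by +1.8 kcal/mol; taken as the methyl member's barrier less the hydrogen member's, the gap is -1.5 kcal/mol at B3LYP-D3(BJ)/def2-SVP and -1.2 kcal/mol at B3LYP-D3(BJ)/def2-TZVP, a move of 0.3 kcal/mol. Across 136 counted pairs of 153 reactions in this class, barriers move by 1.6 kcal/mol in the median, gaps by 0.3 kcal/mol, each taken without its sign; in eight of ten pairs the gap moves by 0.6 kcal/mol at most; of the 99 pairs whose gap is called at B3LYP-D3(BJ)/def2-SVP, the order at B3LYP-D3(BJ)/def2-TZVP is the same in 87, the reverse in none and too close to call in 12; the count takes in this pair too. When a further pair of the class is taken up, the gap at B3LYP-D3(BJ)/def2-SVP stands for the gap at B3LYP-D3(BJ)/def2-TZVP, give or take 0.6 kcal/mol in eight cases of ten; a single barrier is another matter: its median move, 1.6 kcal/mol, is at least twice the gap's, 0.3 kcal/mol; none of these numbers says how accurate either level is. Worked on this pair: a move of 0.3 kcal/mol, within the allowance of 0.6 kcal/mol; and the order stands: the lower barrier is the methyl member's at B3LYP-D3(BJ)/def2-SVP and at B3LYP-D3(BJ)/def2-TZVP.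

How often such an estimate holds was counted on some computed cases of the class; for further cases it may hold less often.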